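Which groups sit on the reacting atoms? In `[CH2:5]=[N+:1](C)[N-:7]C(C)=O` the methylene end C5 is doubly bonded to the cationic nitrogen N1, which also bears a methyl group. N1 is joined to the anionic nitrogen N7, and N7 bears the acetyl group. In `[CH:8]#[C:9]CC(F)(F)F` the terminal carbon C8 carries a hydrogen, and C9 carries the trifluoroethyl group.

What do the two molecules do to each other? Drawn with its labels, the step is `CC(=O)[N-:7][N+:1](C)=[CH2:5].FC(F)(F)C[C:9]#[CH:8]>>CC(=O)[N:7]1[N:1](C)[CH2:5][C:9](CC(F)(F)F)=[CH:8]1`. The step drawn here, read from left to right, is a 1,3-dipolar cycloaddition of an azomethine imine to an alkyne. The new bonds are C5-C9 and N7-C8. C5-N1 drops to a single bond, and C9-C8 drops to a double bond. The product `CC(=O)N1C=C(CC(F)(F)F)CN1C` holds a five-membered ring.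

How hard should this be, judged from the structures alone? The forecaster reasoned that the acetyl group would draw the negative charge of N7 into the carbonyl. It reasoned that this would leave the nitrogen end of the molecule stabilized and less nucleophilic. The barrier should therefore be pushed up by the acetyl group.

How much energy should come free? The forecaster reasoned that two pi bonds would be traded for two new sigma bonds. It thought that the separated charges of the dipole would be quenched. The conjugation of the acetyl group was expected to remain in the product.

What barrier does the calculation find? Here energies are given in electronic energy at ωB97M-V/def2-TZVP//B3LYP-D3(BJ)/def2-SVP in the gas phase and a barrier is counted from the separated molecules, unless something else is named. The saddle point stands at a barrier of 12.5 kcal/mol in electronic energy above the separated molecules at ωB97M-V/def2-TZVP//B3LYP-D3(BJ)/def2-SVP in the gas phase. The blind forecast of 16.0 kcal/mol for the barrier in electronic energy above the separated molecules at ωB97M-V/def2-TZVP//B3LYP-D3(BJ)/def2-SVP in the gas phase proved 3.5 kcal/mol too high.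

What if the count starts at the complex that the two partners form? The same saddle point then carries a barrier of 15.3 kcal/mol in electronic energy above the complex of the two partners at ωB97M-V/def2-TZVP//B3LYP-D3(BJ)/def2-SVP in the gas phase.

How far apart do the two starting points lie at the level that gave the structures? Counted from the complex of the two partners the barrier in electronic energy at B3LYP-D3(BJ)/def2-SVP in the gas phase is 4.9 kcal/mol higher than counted from the separated molecules. The depth of the complex is no sharp number here: in a double-zeta basis close partners borrow each other's basis functions, and that lowers both the complex and the transition state by a few kcal/mol against the separated molecules.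

What happens when the structures stay and only the level of theory changes? Keeping the structures of the saddle point and of the minima on both sides as B3LYP-D3(BJ)/def2-SVP gave them, the barrier in electronic energy above the separated molecules in the gas phase is 6.6 kcal/mol at B3LYP-D3(BJ)/def2-SVP, 11.3 kcal/mol at B3LYP-D3(BJ)/def2-TZVP, 13.0 kcal/mol at M06-2X/def2-TZVP, 9.9 kcal/mol at PBE0-D3(BJ)/def2-TZVP and 12.5 kcal/mol at ωB97M-V/def2-TZVP. Step by step, going from B3LYP-D3(BJ)/def2-SVP to B3LYP-D3(BJ)/def2-TZVP//B3LYP-D3(BJ)/def2-SVP, in electronic energy in the gas phase, raises the barrier, counted from the separated molecules, by 4.7 kcal/mol. Likewise, going from B3LYP-D3(BJ)/def2-SVP to PBE0-D3(BJ)/def2-TZVP//B3LYP-D3(BJ)/def2-SVP, in electronic energy in the gas phase, raises the barrier, counted from the separated molecules, by 3.3 kcal/mol. In the same way, going from B3LYP-D3(BJ)/def2-SVP to M06-2X/def2-TZVP//B3LYP-D3(BJ)/def2-SVP, in electronic energy in the gas phase, raises the barrier, counted from the separated molecules, by 6.4 kcal/mol.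

Where does the step lead?

The path ends with a reaction energy that comes to -59.6 kcal/mol in electronic energy between the minima at the two ends of the path at ωB97M-V/def2-TZVP//B3LYP-D3(BJ)/def2-SVP in the gas phase. The structures' own level shows a reaction energy that comes to -59.6 kcal/mol in electronic energy between the minima at the two ends of the path at B3LYP-D3(BJ)/def2-SVP in the gas phase. The two sides have a reaction energy that comes to -62.4 kcal/mol in electronic energy between the separate, relaxed molecules of the two sides at ωB97M-V/def2-TZVP//B3LYP-D3(BJ)/def2-SVP in the gas phase. The blind forecast of -51.0 kcal/mol for the reaction energy in electronic energy between the separate, relaxed molecules of the two sides at ωB97M-V/def2-TZVP//B3LYP-D3(BJ)/def2-SVP in the gas phase proved 11.4 kcal/mol too high.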